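Reading `COC(=O)[CH:6]=[N+:2]=[N-:1].NC(=O)[CH:9]=[CH2:5]>>COC(=O)[C@@H:6]1[N:2]=[N:1][CH2:5][C@H:9]1C(N)=O` from left to right, C6-C9 and N1-C5 have to be made, C6-N2 and C9-C5 each drop to a single bond, and no bond has to be broken outright. As drawn, from left to right, this step is a 1,3-dipolar cycloaddition of a diazo compound to an alkene. The diazo partner is methyl diazoacetate. Its chain of three atoms runs C6, N2, N1. C6 carries one hydrogen and the methyl ester group and is doubly bonded to N2; N2 bears the formal plus charge, and N1, at the open end of the chain, bears the formal minus charge. The alkene is acrylamide. C5 is its unsubstituted end, with two hydrogens, and C9 carries one hydrogen and the primary amide group. The two ends of the diazo chain meet the two ends of the alkene: C6, the carbon with the ester, takes on C9, the carbon with the amide, and N1 takes on C5, the unsubstituted end. The ester group and the amide group have no bond that changes, and each stays on the carbon it started on. No atom leaves, so the product holds every atom of both reactants. What is new in it is a five-membered ring of C6, N2, N1, C5 and C9, with the formal charges gone and the two nitrogens joined by a double bond as drawn. C6 and C9 are now neighbouring ring carbons, each with its carbonyl group and one hydrogen, and both are drawn as stereocentres, while C5 is a ring methylene bonded to N1. Barriers from the separated molecules, in electronic energy, in the gas phase, on geometries optimised at B3LYP-D3(BJ)/def2-SVP. 9.7 kcal/mol at B3LYP-D3(BJ)/def2-SVP, 13.6 kcal/mol at B3LYP-D3(BJ)/def2-TZVP: this step's barrier moves by +3.9 kcal/mol between the two. Eight of ten of the 633 steps of its class computed alike show a move between +2.1 kcal/mol and +4.3 kcal/mol, with a median of +2.9 kcal/mol: this step lies inside that span. For a next step of this class computed alike: add the class's median to the barrier at B3LYP-D3(BJ)/def2-SVP and allow for 1.4 kcal/mol: so near the sum came to the barrier at B3LYP-D3(BJ)/def2-TZVP in eight of ten or more of these steps. This step's own sum, 12.6 kcal/mol, misses its barrier at B3LYP-D3(BJ)/def2-TZVP by 1.0 kcal/mol: within the allowance.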